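`Fc1c(F)c(F)c([N:9]=[N+:3]=[N-:7])c(F)c1F.O=C(C(F)(F)F)[CH:8]=[CH2:2]`

Study notes, azide plus alkene step.

Start with the drawing. N9, the substituted end of the azide, carries the pentafluorophenyl ring, and N7 is the open terminal nitrogen. On the alkene, C2 is a bare methylene end. C8 carries a carbonyl group, and that carbonyl carbon carries a trifluoromethyl group.

The step as drawn: `Fc1c(F)c(F)c([N:9]=[N+:3]=[N-:7])c(F)c1F.O=C(C(F)(F)F)[CH:8]=[CH2:2]>>O=C(C(F)(F)F)[C@@H:8]1[N:7]=[N:3][N:9](c2c(F)c(F)c(F)c(F)c2F)[CH2:2]1`

As drawn, from left to right, this step is a 1,3-dipolar cycloaddition of an azide to an alkene.

Two bonds form, N9-C2 and N7-C8, and a ring of five atoms closes through N9, N3, N7, C8 and C2. C2-C8 drops to a single bond, and so does N9-N3.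

From the structures one would expect the pentafluorophenyl ring to pull electrons out of the azide. One would expect the carbonyl and its trifluoromethyl group to leave the alkene electron poor. The forecaster reasoned that this mutual withdrawal would blunt the acceleration from an electron-poor alkene. The forecaster expected a moderately exothermic step, tempered by the loss of the azide's own stabilisation and by the cost of the ring.

So how high is the climb? Here the level is ωB97M-V/def2-TZVP//B3LYP-D3(BJ)/def2-SVP in the gas phase, energies are told in electronic energy and a barrier is measured from the separated molecules, save where something else is named. The calculation arrives at a barrier of 13.3 kcal/mol above the separated molecules, in electronic energy at ωB97M-V/def2-TZVP//B3LYP-D3(BJ)/def2-SVP in the gas phase. The blind forecast of 19.0 kcal/mol for the barrier in electronic energy above the separated molecules at ωB97M-V/def2-TZVP//B3LYP-D3(BJ)/def2-SVP in the gas phase lies 5.7 kcal/mol over the calculated value.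

Now the kind of energy, one term at a time. With zero-point energy the count stands at a barrier of 14.5 kcal/mol above the separated molecules, in electronic energy with zero-point energy at ωB97M-V/def2-TZVP//B3LYP-D3(BJ)/def2-SVP in the gas phase. Enthalpy comes in at a barrier of 14.0 kcal/mol above the separated molecules, in enthalpy at ωB97M-V/def2-TZVP//B3LYP-D3(BJ)/def2-SVP in the gas phase. Harmonic free energy shows a barrier of 27.0 kcal/mol above the separated molecules, in free energy (harmonic, 1 atm) at ωB97M-V/def2-TZVP//B3LYP-D3(BJ)/def2-SVP in the gas phase.

The low-mode treatment after Grimme gives each vibration an entropy between that of a harmonic oscillator and that of a free rotor, the softer the vibration the closer to the rotor, while zero-point energy and enthalpy stay harmonic. That treatment shows a barrier of 28.8 kcal/mol above the separated molecules, in free energy (low modes after Grimme, 1 atm) at ωB97M-V/def2-TZVP//B3LYP-D3(BJ)/def2-SVP in the gas phase.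

Next, the standard state. The harmonic count then stands at a barrier of 25.1 kcal/mol above the separated molecules, in free energy (harmonic, 1 M) at ωB97M-V/def2-TZVP//B3LYP-D3(BJ)/def2-SVP in the gas phase. The Grimme count stands at a barrier of 26.9 kcal/mol above the separated molecules, in free energy (low modes after Grimme, 1 M) at ωB97M-V/def2-TZVP//B3LYP-D3(BJ)/def2-SVP in the gas phase.

Then the starting point. A second zero sits at the reactant end of the path, where the two partners form a complex. Starting there, electronic energy shows a barrier of 19.3 kcal/mol above the complex of the two partners, in electronic energy at ωB97M-V/def2-TZVP//B3LYP-D3(BJ)/def2-SVP in the gas phase. Harmonic free energy from that same complex shows a barrier of 21.7 kcal/mol above the complex of the two partners, in free energy (harmonic, 1 M) at ωB97M-V/def2-TZVP//B3LYP-D3(BJ)/def2-SVP in the gas phase.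

Last, where the step leads. The path ends with a reaction energy of -19.5 kcal/mol between the minima at the two ends of the path, in electronic energy at ωB97M-V/def2-TZVP//B3LYP-D3(BJ)/def2-SVP in the gas phase. The geometry level gives a reaction energy of -14.7 kcal/mol between the minima at the two ends of the path, in electronic energy at B3LYP-D3(BJ)/def2-SVP in the gas phase. The two sides show a reaction energy of -25.7 kcal/mol between the separate, relaxed molecules of the two sides, in electronic energy at ωB97M-V/def2-TZVP//B3LYP-D3(BJ)/def2-SVP in the gas phase. The blind forecast of -25.0 kcal/mol for the reaction energy in electronic energy between the separate, relaxed molecules of the two sides at ωB97M-V/def2-TZVP//B3LYP-D3(BJ)/def2-SVP in the gas phase lies 0.7 kcal/mol over the calculated value and counts as a hit.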